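`[H]/N=[C:7](/C[C:3](C)=[O:4])[NH2:9]`

Let us put the bonds on the board. C3-N9 forms and C7-O4 forms; C7-N9 breaks; C3-O4 drops to a single bond. The starting material is `[H]/N=[C:7](/C[C:3](C)=[O:4])[NH2:9]`: an amino group, N9, on the imine carbon C7, then a methylene, then the ketone carbon C3 with its oxygen O4 and a methyl group. The product is `[H]/N=[C:7]1/C[C:3](C)([NH2:9])[O:4]1`. There the amino group stands on C3, and O4 bridges C3 and C7, so a ring has closed through the methylene carbon.

We write the whole change as `[H]/N=[C:7](/C[C:3](C)=[O:4])[NH2:9]>>[H]/N=[C:7]1/C[C:3](C)([NH2:9])[O:4]1`. N9 leaves C7 for C3 while O4 reaches across to C7, all in the same step. At the saddle point the reacting atoms C3, O4, C7 and N9 form a ring of four atoms.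

The saddle point and the minima on both sides of it were optimised at B3LYP-D3(BJ)/def2-SVP in the gas phase; every other level we look at is a single point on those structures. Here we need a convention for our energies: energies are given in electronic energy at B3LYP-D3(BJ)/def2-SVP in the gas phase, unless something else is named, and a barrier is counted from the minimum at the reactant end of the path.

What is open, then? How high is the climb to this saddle point? What does the dispersion term do to that height? And what does the other level of theory do to it?

We take the shifts and then the heights. On the dispersion term, at B3LYP-D3(BJ)/def2-SVP, in electronic energy, the D3(BJ) dispersion term moves the barrier, counted from the minimum at the reactant end of the path, by 0.6 kcal/mol, which counts as about the same. For the change of level, the calculation finds that going from B3LYP-D3(BJ)/def2-SVP to M06-2X/def2-TZVP//B3LYP-D3(BJ)/def2-SVP, in electronic energy in the gas phase, moves the barrier, counted from the minimum at the reactant end of the path, by 0.7 kcal/mol, which counts as about the same.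

Now we write the heights themselves on the board, level by level: keeping the structures of the saddle point and of the minima on both sides as B3LYP-D3(BJ)/def2-SVP gave them, the barrier in electronic energy above the minimum at the reactant end of the path in the gas phase is 78.6 kcal/mol at B3LYP-D3(BJ)/def2-SVP, 79.2 kcal/mol at B3LYP/def2-SVP and 79.3 kcal/mol at M06-2X/def2-TZVP.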